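The bonds to be made and broken are named by the atom labels of the drawn step, `COC[C:7]([C:5](C)=[CH2:4])=[N+:9]=[N-:3]>>COC[C:7]1=[C:5](C)[CH2:4][N:3]=[N:9]1`. As drawn, from left to right, this step is a 1,5-electrocyclisation of a vinyldiazo compound to a 3H-pyrazole. One bond forms, C4-N3, and none breaks. C4-C5 and C7-N9 drop to single bonds, and C5-C7 rises to a double bond. On the reactant side, C7 carries the diazo group, with the inner nitrogen N9 formally positive and the terminal nitrogen N3 formally negative. C7 also bears a methoxymethyl group and is bonded to C5, which bears a methyl group and is joined to the methylene carbon C4 by a double bond. The product carries no formal charges and contains a five-membered ring of three carbons and two nitrogens. In that ring, the methylene carbon C4 stands between C5 and N3, and N3 is doubly bonded to N9, which is bonded to C7. One set of geometries, optimised at B3LYP-D3(BJ)/def2-SVP, serves both levels; each reaction energy is taken between the reactant and the product, each at its lowest located minimum; all energies are electronic energies in the gas phase. This step's reaction energy is -10.1 kcal/mol at M06-2X/def2-TZVP and -14.1 kcal/mol at ωB97M-V/def2-TZVP, a shift of -4.0 kcal/mol. Within the class, over 97 counted steps, the same change of level shifts the reaction energy by -3.8 kcal/mol in the median, by -4.5 kcal/mol to -3.5 kcal/mol in eight of ten; this step, one of those counted, lies inside that span. For a further step in this class, take 3.8 kcal/mol off the value at M06-2X/def2-TZVP, and the result estimates its reaction energy at ωB97M-V/def2-TZVP; the margin is 0.7 kcal/mol (how far the span above reaches from its median); the margin is on the shift between the two levels alone, not on how accurate either level is. On this step: -10.1 kcal/mol less 3.8 kcal/mol gives -13.9 kcal/mol, against -14.1 kcal/mol at ωB97M-V/def2-TZVP, a gap of 0.2 kcal/mol, inside the margin.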